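`C/[N:8]=[N+:1](\C)[N-:2]C(=O)C(F)(F)F.C[C:9](CC#N)=[CH2:5]>>C[N:8]1[N:1](C)[N:2](C(=O)C(F)(F)F)[C@@:9](C)(CC#N)[CH2:5]1`

`CC(=O)[N-:2]/[N+:1](C)=[N:8]/C.C[C:9](CC#N)=[CH2:5]>>CC(=O)[N:2]1[N:1](C)[N:8](C)[CH2:5][C@:9]1(C)CC#N`

One class holds both reactions shown: taken from left to right as drawn, either one is a 1,3-dipolar cycloaddition of an azimine to an alkene.

One group is changed from one member to the other, the one on N2: the trifluoroacetyl member has a trifluoroacetyl group there, the acetyl member an acetyl group. Both groups are bonded to N2 through a carbonyl carbon. They part at the carbon beyond it, which bears three fluorines in the trifluoroacetyl member and three hydrogens in the acetyl member.

The left-hand side of each reaction has two separate molecules. One is the azimine, an open chain of three nitrogens, N8, N1 and N2, with a methyl group on N8, another on N1, a double bond N8-N1, a formal positive charge on N1 and a formal negative charge on N2. The other is the alkene, with C5 as its methylene end and C9 carrying a methyl group and a cyanomethyl group. The right-hand side has one uncharged molecule with a ring of five atoms: N8, N1, N2, C9 and C5. Two bonds form, N8-C5 and N2-C9. N8-N1 drops to a single bond, and C5-C9 drops to a single bond; no bond is lost outright. On both sides the changed group sits directly on N2, an atom of the new bond N2-C9, and the atoms that differ between the two groups stand three bonds from N2.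

The level B3LYP-D3(BJ)/def2-SVP and electronic energy are common to the four reaction energies; the same structures, those optimised in the gas phase, are used in both media; for both members the reaction energy is taken between the separate, relaxed molecules of the two sides, right-hand side less left-hand side; lower means more negative or less positive, and a lower member is named only where the two differ by more than 1.0 kcal/mol.

In the gas phase, -46.5 kcal/mol is computed as the reaction energy of the trifluoroacetyl member, -45.3 kcal/mol as that of the acetyl member; the difference comes to 1.2 kcal/mol, and the lower value belongs to the trifluoroacetyl member.

The trifluoroacetyl member has a reaction energy of -42.2 kcal/mol in a conductor-like polarizable continuum model of toluene, the acetyl member one of -41.6 kcal/mol: a difference of 0.6 kcal/mol, too close to call.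

The difference, the acetyl member's reaction energy less the trifluoroacetyl member's, is itself a reaction energy: that of a formal exchange, the acetyl member's reaction run forwards and the trifluoroacetyl member's run backwards.

From the gas phase to the conductor-like model of toluene, +4.3 kcal/mol is the shift of the trifluoroacetyl member's reaction energy and +3.7 kcal/mol that of the acetyl member's; that takes the difference from +1.2 kcal/mol to +0.6 kcal/mol: a change of 0.6 kcal/mol.

From 214 reactions of this class 289 pairs were formed and counted: this change of medium shifts a reaction energy by 3.3 kcal/mol and the difference within a pair by 0.5 kcal/mol, median sizes; in eight pairs out of ten the difference changes by at most 0.9 kcal/mol; ranking is possible in the gas phase for 224 pairs: in the conductor-like model of toluene the ranking comes out the same in 207, opposite in none, too close to call in 17; that count includes this pair.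

In the case of one more pair from this class, the difference in the gas phase serves as the estimate in the conductor-like model of toluene, to within 0.9 kcal/mol eight times out of ten; the lower member stays the lower in 207 of 224 pairs that can be ranked; single reaction energies are shifted at least twice as much, 3.3 kcal/mol against 0.5 kcal/mol in the median; the 0.9 kcal/mol reflects how the differences scatter, not how accurate the continuum model is.

This pair: a change of 0.6 kcal/mol in the difference, within the 0.9 kcal/mol that covers eight pairs in ten; the ranking that can be given in the gas phase, with the trifluoroacetyl member lower, is too close to call in the conductor-like model of toluene.

How often such an estimate holds was counted on some computed cases of the class; for further cases it may hold less often.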